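`C[B:8](C)[O:7][C:5](c1ccccc1)=[CH2:6].[CH2:9]=[O:1]`

Look at C6-C9, B8-O1 and O7-B8 in `C[B:8](C)[O:7][C:5](c1ccccc1)=[CH2:6].[CH2:9]=[O:1]>>C[B:8](C)[O:1][CH2:9][CH2:6][C:5](c1ccccc1)=[O:7]`: which of them have to be made, and which broken? As drawn, from left to right, this step is an aldol addition of a boron enolate to an aldehyde over a ring of six in which boron passes from the enolate's oxygen to the aldehyde's. You make two bonds, C6-C9 and B8-O1, and you break one, O7-B8. What do you start from? The left side holds two molecules. One is the boron enolate `[CH2:6]=[C:5]([O:7][B:8](C)C)c1ccccc1`, in which O7 links B8 to C5, and C5 and C6 share a double bond. The other is formaldehyde, `[CH2:9]=[O:1]`, in which C9 and O1 share a double bond. And what stands on the right? You find a single molecule, `C[B:8](C)[O:1][CH2:9][CH2:6][C:5](=[O:7])c1ccccc1`, a ketone with O7 as its carbonyl oxygen. Its chain runs from C5 through C6 and C9 to O1, and B8 now sits on O1. What becomes of the double bonds? C5-O7 rises to a double bond, C6-C5 drops to a single bond, and O1-C9 drops to a single bond. What sits at the reacting atoms? You see two methyl groups on B8, a phenyl group on C5, and two hydrogens each on C6 and C9. Do any formal charges appear? None stands on any atom of the three molecules. Geometries, harmonic frequencies and energies are all computed at B3LYP-D3(BJ)/def2-SVP in the gas phase; the class is one in which two molecules become one; for both reaction energies the reactant side's energy is taken off the product side's: a difference between the separate, relaxed molecules of the two sides. A correction of +4.9 kcal/mol leads from this step's reaction energy of -37.1 kcal/mol in electronic energy to -32.2 kcal/mol with zero-point energy. Joining two molecules into one turns part of their free motion into vibrations; each vibration holds zero-point energy even at absolute zero, and the product side carries more of that energy: the surplus is the correction. For the 30,156 computed steps of whatever class in which two molecules become one, the largest with 28 non-hydrogen atoms, the corrections have +4.5 kcal/mol as their median, and four in five of them lie from +3.4 kcal/mol to +5.6 kcal/mol; a step of an unknown class can go by the rule by the count of molecules: add 4.5 kcal/mol to its electronic reaction energy, with a margin of 1.1 kcal/mol. That margin comes from the classes counted, most of them cycloadditions, and holds less often outside them. For the 70 steps counted in this class alone the correction has a median of +4.2 kcal/mol and spans +3.3 kcal/mol to +4.8 kcal/mol in four cases of five; this step lies over that range. On a further step of the class the estimate of the reaction energy with zero-point energy is its electronic reaction energy plus 4.2 kcal/mol, with a margin of 0.9 kcal/mol, and at least four in five of the counted corrections lie that near the median; what the margin covers is the correction's spread, not the error of a reaction energy. For this step the count of molecules alone leads to -32.6 kcal/mol, the calculation to -32.2 kcal/mol: a gap of 0.4 kcal/mol, inside the count's margin of 1.1 kcal/mol. Worked with the class's median, -37.1 kcal/mol plus 4.2 kcal/mol comes to -32.9 kcal/mol, which lies 0.7 kcal/mol from the computed -32.2 kcal/mol, inside the class's margin of 0.9 kcal/mol; of the two the rule by the count of molecules lands nearer; since the class's margin is the longer side of the class's range, a step beyond the end nearer the median can still lie inside that margin.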